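How far along its path does the saddle point of this step lie, and how does that stand among steps of its kind?

Start at the reactant end of the path, before any bond has started to change. Two partners stand there, the sulfine `CCC/C(C)=[S+]/[O-]` and the alkene `C=CC(=O)OC`, and the whole step as drawn is `CCC/[C:6](C)=[S+:9]/[O-:5].COC(=O)[CH:2]=[CH2:7]>>CCC[C@:6]1(C)[S:9][O:5][C@@H:2](C(=O)OC)[CH2:7]1`.

As drawn, from left to right, this step is a 1,3-dipolar cycloaddition of a sulfine (a thiocarbonyl oxide) to an alkene.

Take the sulfine. Three of its atoms react: C6, S9 and O5. C6 is joined to S9 by a double bond, and S9 is joined to O5 by a single bond. The drawing places a formal positive charge on S9 and a formal negative charge on O5. C6 carries a methyl group and a propyl chain, and it has no hydrogen. S9 and O5 carry no further groups.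

Now the alkene. Its two reacting atoms, C2 and C7, are joined by a double bond. C7 is the methylene end, with two hydrogens and no other group. C2 carries one hydrogen and the methyl ester group, attached through its carbonyl carbon, so that carbonyl stands right next to the reacting atom. The ester group is drawn unchanged on both sides of the reaction.

Then read the product, `CCC[C@@:6]1(C)[CH2:7][C@H:2](C(=O)OC)[O:5][S:9]1`. C6-C7 forms, joining the carbon of the sulfine to the methylene end of the alkene. O5-C2 forms, joining the oxygen of the sulfine to the alkene carbon that carries the ester group. These are the two bonds that form, and none is drawn as breaking. C6-S9 drops to a single bond. C7-C2 drops to a single bond. S9-O5 is drawn as a single bond on both sides, and the formal charges on S9 and O5 are absent from the product.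

Walk round the product from C6 to S9, on to O5, to C2, to C7 and back to C6, and the path closes a ring. In that ring, C6 keeps its methyl group and propyl chain, C2 keeps its hydrogen and ester group, and both are drawn with a defined configuration. Between the two ends stands the saddle point, which is exo and has the ester carbonyl group s-cis to the reacting C7-C2 double bond, and there the reacting atoms form a ring of five atoms.

A bond's progress is the share made of its change in Wiberg bond order from end to end of the path; the energies, electronic, in the gas phase, at B3LYP-D3(BJ)/def2-SVP, count from the complex of the two partners.

This step's barrier is 19.1 kcal/mol and its reaction energy -25.0 kcal/mol.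

At the saddle point C6-C7 measures 2.12 Å (bond order 0.45) and O5-C2 measures 2.22 Å (bond order 0.30).

There the two forming bonds have come 39% of their way on the mean; in its class, 299 steps computed alike, the median is 37% and eight of ten lie between 33% and 39%: this step lies at the upper edge of that span.

Of these steps the half with a reaction energy of -30.6 kcal/mol or under has its saddle points at a median of 36%, the other half at 38%: in this class the bonds have come less far at the saddle points of the more downhill steps; this step is of the less downhill half.

Its class beside two others computed alike, in the order of their median reaction energies; each gives that median and the median of how far the bonds have come at the saddle points: a 1,3-dipolar cycloaddition of a nitrile imine to an alkyne, 149 steps: -107.9 kcal/mol, 15%; this step's class, 299 steps: -30.6 kcal/mol, 37%; a Chugaev elimination, 42 steps: +2.6 kcal/mol, 45%. The def2-SVP basis is too small for the bonds of oxidised sulfur. With the geometries unchanged, a better level, ωB97M-V/def2-TZVP, gives this step a barrier of 27.7 kcal/mol and a reaction energy of -20.9 kcal/mol. At ωB97M-V/def2-TZVP the median reaction energy for this step's class would be about -27 kcal/mol in place of -30.6 kcal/mol.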